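Which groups sit on the reacting atoms of `N#CC[C:7]1=[CH:1][C:6](=O)[C@H:2]1F>>N#CC/[C:7]([CH:1]=[C:6]=O)=[CH:2]/F`? C2 carries the fluorine and one hydrogen, and it is the stereocentre of the reactant. C6 is the carbonyl carbon, doubly bonded to its oxygen. C1 carries one hydrogen. C7 carries a methylene carbon, and that carbon bears the cyano group.

How are these atoms linked? The reactant `N#CC[C:7]1=[CH:1][C:6](=O)[C@H:2]1F` is a cyclobutenone, a four-membered ring. C7 is doubly bonded to C1, C1 is joined to C6, C6 is joined to C2, and C2 is joined back to C7. Every reacting atom is a member of this ring, and the fluorine and the oxygen stand outside it.

What does the product ask of the ring? The product `N#CC/[C:7]([CH:1]=[C:6]=O)=[CH:2]/F` is an open chain, so one ring bond has to go. The two carbons that lose their link are the carbonyl carbon and the carbon with the fluorine: C6-C2 breaks.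

What becomes of the other ring bonds? C6-C1 rises to a double bond, and C6 ends as the central carbon of a ketene, doubly bonded to C1 on one side and to oxygen on the other. C1-C7 drops to a single bond. C7-C2 rises to a double bond, and C2 ends as an alkene carbon with its fluorine and hydrogen. The stereocentre is gone from the product, whose new alkene is drawn with a defined geometry. All of these bond changes belong to the same step.

How high is the barrier of this ring opening?

Each number in a solvent rests on single points at the gas-phase geometries, in electronic energy at B3LYP-D3(BJ)/def2-SVP, and is set against the gas phase; the barrier is counted from the minimum at the reactant end of the path; up to 0.5 kcal/mol counts as about the same. The calculation finds a barrier of 34.3 kcal/mol in the gas phase for this ring opening. C6-C2 is the ring bond that breaks on this path. For acetonitrile, the conductor-like model raises the barrier by 1.2 kcal/mol; SMD raises it by 1.9 kcal/mol. For toluene, the conductor-like model raises the barrier by 0.7 kcal/mol; SMD raises it by 1.5 kcal/mol. In the conductor-like model the barrier comes out about the same in acetonitrile and in toluene: 0.5 kcal/mol apart. The oxygen stays on C6 and the fluorine stays on C2 from reactant to product.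

By charge is meant the IAO charge. The labelled atoms are the ring carbons of the reactant as drawn, C7, C1, C6 and C2: C6-C2 breaks, C6-C1 rises to a double bond, C7-C2 rises to a double bond, and C1-C7 drops to a single bond. Signs aside, the labelled atoms bear about as much charge at the transition state as at the reactant end of the path. Take 100 steps computed alike whose labelled atoms bear about as much charge, signs aside, at the transition state: acetonitrile in the conductor-like model lowers the barrier in 48 of them, leaves it about the same in 35 and raises it in 17; this step is among the 17 with the higher barrier; in SMD acetonitrile raises this step's barrier.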